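The bonds to be made and broken are read from the labelled reaction `C[C:2]#[N+:5][S-:6].C[C:7](c1ncco1)=[O:1]>>C[C:2]1=[N:5][S:6][O:1][C@:7]1(C)c1ncco1`. As drawn, from left to right, this step is a 1,3-dipolar cycloaddition of a nitrile sulfide to a carbonyl group. This way round is one of two ways in which these two partners could add; calculation alone does not settle which way such partners take in an experiment.

The left side holds two molecules. The nitrile sulfide `C[C:2]#[N+:5][S-:6]` has its reacting atoms in the chain C2, N5, S6: C2 bears a methyl group and is triply bonded to N5, which carries a formal positive charge, while S6 at the end of the chain carries a formal negative charge. The second molecule, `C[C:7](=[O:1])c1ncco1`, is a ketone with C7 as the carbonyl carbon and O1 as the carbonyl oxygen. C7 bears a methyl group and an oxazole ring, joined through the ring carbon that lies between the ring nitrogen and the ring oxygen. The right side holds one molecule, `C[C:2]1=[N:5][S:6][O:1][C@:7]1(C)c1ncco1`. Two bonds form: C2-C7 joins the carbon end of the nitrile sulfide to the carbonyl carbon, and S6-O1 joins its sulfur end to the carbonyl oxygen. Neither partner is cut in two: C7-O1 drops to a single bond, and C2-N5 is drawn as a double bond on the right. The product contains a ring of five atoms, C2, N5, S6, O1 and C7, and no formal charges are drawn on N5 or S6. C7 now has four different substituents and is drawn with one defined configuration.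

Throughout this class two molecules become one; the geometries, the harmonic frequencies and the energies all come from one level, B3LYP-D3(BJ)/def2-SVP in the gas phase; for both reaction energies the reactant side's energy is taken off the product side's: a difference between the separate, relaxed molecules of the two sides; 298.15 K, every species an ideal gas at 1 atm. The correction of this step is +15.2 kcal/mol: its reaction energy is -10.6 kcal/mol in electronic energy and 4.6 kcal/mol in free energy. By itself the entropy term is +13.4 kcal/mol: of two molecules' translation and rotation only one molecule's is left in the product; the remaining +1.8 kcal/mol of the correction comes from zero-point energy and thermal enthalpy. Whatever the class, over 22,021 computed steps in which two molecules become one, the largest with 28 non-hydrogen atoms, the corrections have their median at +18.1 kcal/mol; +16.1 kcal/mol to +19.7 kcal/mol holds four in five; for a step whose class is not counted, that gives: electronic reaction energy plus 18.1 kcal/mol, margin 2.0 kcal/mol. That count is mostly of cycloadditions, though, and a whole class of any kind can lie outside its margin, often at about 15 kcal/mol. In this one class 63 steps are counted: median correction +17.1 kcal/mol, four fifths of them between +15.7 kcal/mol and +18.1 kcal/mol; the step told here stands under that range. With the class known, add 17.1 kcal/mol to a further step's electronic reaction energy to get the one in free energy, with a margin of 1.4 kcal/mol, that range's farthest reach from its median; the two margins come from how far the corrections scatter; the error of the level itself is in neither. For this step the count of molecules alone leads to 7.5 kcal/mol, the calculation to 4.6 kcal/mol: a gap of 2.9 kcal/mol, outside the count's margin of 2.0 kcal/mol. By the class's rule the estimate is -10.6 kcal/mol plus 17.1 kcal/mol, or 6.5 kcal/mol: a gap of 1.9 kcal/mol to the computed 4.6 kcal/mol, outside that rule's margin of 1.4 kcal/mol; on this step the class's rule is the closer of the two. On the same geometries the more reliable ωB97M-V/def2-TZVP gives this step an electronic reaction energy of -21.9 kcal/mol. In free energy that makes -6.7 kcal/mol, which is downhill, not uphill.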